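Take nothing on trust and look at what is drawn: `c1ccc(C[C:4]([CH2:7][CH2:9][CH:2]=[CH2:5])=[CH2:6])cc1>>c1ccc(C[C:4](=[CH2:7])[CH2:6][CH2:5][CH:2]=[CH2:9])cc1`. A benzyl group sits on C4, and its phenyl ring stands one carbon away from that atom. The other five carbons of the reacting chain carry only hydrogen and their chain neighbours. On the left, C4 has a double bond to the methylene end C6 and a single bond to C7. C7 is joined to C9, C9 to C2, and C2, which bears one hydrogen, has a double bond to the methylene end C5. These six carbons thus make one open chain, with C5 and C6 at its two tips. On the right, C5 and C6 are bonded, and C9 and C7 are apart. So C5-C6 forms and C9-C7 breaks. C4-C7 rises to a double bond, and so does C2-C9; C5-C2 drops to a single bond, and so does C4-C6.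

As drawn, from left to right, this step is a Cope rearrangement. The molecules on the two sides of this step are the same, though atoms have changed places: the step is degenerate.

Distances and energies have to come from the calculation, and two conventions apply to them. Here the level is B3LYP-D3(BJ)/def2-SVP in the gas phase, energies are told in electronic energy and a barrier is measured from the minimum at the reactant end of the path, save where something else is named. Also, by bond order is meant the Wiberg bond order in the IAO basis.

Take the four atoms of the two bonds drawn as forming and breaking: C5, C6, C7 and C9. How far apart are C5 and C6, and how long is C9-C7? The point at 4% of the stretch of the path in which the bonds change has an electronic energy at B3LYP-D3(BJ)/def2-SVP in the gas phase of 17.7 kcal/mol above the minimum at the reactant end of the path, with 2.59 Å for C5-C6 (bond order 0.05), 1.67 Å for C9-C7 (0.91).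

The doubt now moves to the summit of the path. Where does the transition state lie? 47% of the stretch of the path in which the bonds change lies before the transition state. How high does it stand? The calculation puts the climb at a 38.0 kcal/mol barrier above the minimum at the reactant end of the path, in electronic energy at B3LYP-D3(BJ)/def2-SVP in the gas phase. Beside it stands a 44.0 kcal/mol barrier above the minimum at the reactant end of the path, in electronic energy at ωB97M-V/def2-TZVP//B3LYP-D3(BJ)/def2-SVP in the gas phase. And how far have the bond changes come there? Judged by how far the bond changes have come at the transition state, 50% on average (under 40% early, over 60% late), the transition state is central; the per cent of the stretch says where it lies on the way, which is another measure.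

At that saddle point the reacting atoms C4, C6, C5, C2, C9 and C7 form a ring of six atoms, lying roughly as in the boat form of cyclohexane.

Now go back to C5-C6 and C9-C7. What do their lengths and bond orders come to at the close of the stretch? The point at 100% of the stretch of the path in which the bonds change has an electronic energy at B3LYP-D3(BJ)/def2-SVP in the gas phase of 14.1 kcal/mol above the minimum at the reactant end of the path, with 1.61 Å for C5-C6 (bond order 0.93), 2.72 Å for C9-C7 (0.03).

The point at 100% of that stretch is not the path's end: its energy stands 14.9 kcal/mol above the minimum at the product end of the path. The calculation gives a reaction energy that comes to -0.8 kcal/mol between the minima at the two ends of the path, in electronic energy at B3LYP-D3(BJ)/def2-SVP in the gas phase.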